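What bonds change in this step, and how far apart do two calculations of its barrier lie?

In `C/[C:9]([C:7]#N)=[N:3]/[CH:8]=[CH:6]\C>>C[C-:9]=[N+:3]=[CH:8][CH:6](C)[C:7]#N`, C6-C7 has to be made and C9-C7 has to be broken. The bonds that change in this step: a carbon-carbon bond forms, a carbon-carbon bond breaks, a carbon-nitrogen single bond becomes a double bond and a carbon-carbon double bond becomes a single bond; the members of its class, steps that start from one molecule, drawn from a public data set and recomputed here, share this pattern. In the steps of one class the same bonds change and the same ones share an atom; the members have at most 9 non-hydrogen atoms.

Start with the reactant, an open chain of four atoms: C9, N3, C8 and C6 in that sequence. C9 and N3 share a double bond, N3 and C8 a single bond, and C8 and C6 a double bond. Off the chain, C9 carries a methyl group and the cyano group, whose carbon is C7. C8 carries one hydrogen, and C6 carries one hydrogen and a methyl group. The cyano group changes places along the chain: its carbon C7 leaves C9 for C6, three bonds away. Across the same stretch, C8-C6 drops to a single bond and C8-N3 rises to a double bond. The product is new in three places. C6 now bears the cyano group beside its hydrogen and methyl group. N3 stands between two double bonds and bears a formal positive charge. C9, with the methyl group as its one substituent, bears a formal negative charge.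

The geometries come from B3LYP-D3(BJ)/def2-SVP; the barriers, electronic energies in the gas phase, count from the minimum at the reactant end of the path. This step's barrier reads 58.0 kcal/mol at M06-2X/def2-TZVP and 56.8 kcal/mol at ωB97M-V/def2-TZVP, a move by -1.2 kcal/mol. Its class, 38 steps computed alike, has a median of +0.4 kcal/mol for that change, with eight of ten from -1.2 kcal/mol to +1.5 kcal/mol: this step lies at the lower edge of that span. The class's median move is small, +0.4 kcal/mol, so it is the allowance that counts; for a next step of this class computed alike, add the class's median to its barrier at M06-2X/def2-TZVP and allow 1.6 kcal/mol either way for the barrier at ωB97M-V/def2-TZVP: it held in eight of ten or more of these steps. Taken as it is, this step's barrier at M06-2X/def2-TZVP misses the one at ωB97M-V/def2-TZVP by 1.2 kcal/mol; adding the median gives 58.4 kcal/mol and leaves 1.6 kcal/mol: within the allowance; on this step the median added makes the miss larger, not smaller. This step belongs to the 38 steps counted.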